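The forecaster's first thought, as I retell it to myself: this should be a cycloaddition in which a ring of four carbons and an oxygen meets a two-carbon alkene. I keep that in mind and go to the drawings.

I start with what is drawn. The two reactants are `[cH:4]1[cH:9][cH:6]o[cH:7]1` and `[CH2:8]=[C:5](C)C(C)=O`. Partner A is `[cH:4]1[cH:9][cH:6]o[cH:7]1`, which bears C4, C6, C7 and C9, and partner B is `[CH2:8]=[C:5](C)C(C)=O`, which bears C5 and C8. The product is `CC(=O)[C@@:5]1(C)[CH2:8][C@H:6]2[CH:9]=[CH:4][C@@H:7]1O2`. I read the labels off the rings. C6 and C7 are the two carbons next to the ring oxygen. C9 and C4 sit between them. C8 is the methylene end of the alkene. C5 bears the acetyl group and a methyl group. In the product, C6-C8 is a new bond. C7-C5 is a new bond as well. The oxygen ends up as a bridge between C6 and C7. C5 ends up with four carbon neighbours.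

Now the forecaster's line of thought. The forecaster reasoned that the acetyl group would pull electron density out of the alkene and leave the methylene end the more exposed one. It reasoned that C8 would open the attack, since C5 carries two carbon groups and was thought to be slow in turning quaternary. From that the forecaster expected an uneven saddle point, with the bond at C8 fairly short and the bond at C5 still long. On the energy side, the forecaster thought the five-membered ring would be a poor partner because the addition should cost it its special ring stabilisation. It expected the methyl group on C5 to add cost at the slower bond. It reasoned that joining two molecules into one should add an entropy term on top of the electronic climb. As to position, the forecaster judged that the reaction would give back only some free energy, so the saddle point should lie in the middle of the path.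

That is the forecast. I go to the calculation, geometry before energy.

The reacting atoms form a ring of six atoms at the saddle point, which is endo, with the acetyl carbonyl group s-cis to the reacting double bond beside it. I look at the bond from the methylene end. The optimised structure has C6-C8 measuring 1.87 Å at the transition state. On that distance, the forecast of 2.15 Å for C6-C8 was 0.28 Å too long. I commit to this and go to the other end. There I find C7-C5 measuring 2.54 Å. The forecast of 2.55 Å for C7-C5 was 0.01 Å too long, which counts as a hit.

Next question: how far has each bond come? I need a definition here: by bond order is meant the Wiberg bond order in the IAO basis, by charge the IAO charge, at B3LYP-D3(BJ)/def2-SVP. With that settled, C6-C8 has made 60% of its change in bond order at the transition state, and C7-C5 has made 25% of its change in bond order. I note the mean too: on average the two forming bonds stand at 43% of their change in bond order. What does the motion across the saddle look like? The mode has a single imaginary frequency of 418i cm-1, and C6-C8 makes up 79% of the stretching of the two forming bonds in the imaginary mode. Where on the path does this point stand? The blind forecast that the transition state would be central holds: this is a central transition state.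

Charge next. Partner A has given up 0.18 e of charge at the transition state. I note the orbitals beside it: the gap from the HOMO of partner B to the LUMO of partner A at B3LYP-D3(BJ)/def2-SVP, 7.1 eV, is larger than the gap from the HOMO of partner A to the LUMO of partner B at B3LYP-D3(BJ)/def2-SVP, 4.8 eV.

Now the energies. I fix the convention: the level is ωB97M-V/def2-TZVP//B3LYP-D3(BJ)/def2-SVP in the gas phase and the energies are given in free energy (harmonic, 1 atm), unless something else is named; a barrier is counted from the separated molecules. What does bending the two molecules cost? I find that the electronic distortion energy of partner A at B3LYP-D3(BJ)/def2-SVP in the gas phase, 18.9 kcal/mol, is larger than that of partner B, 16.6 kcal/mol. Against this stands an electronic interaction energy of -20.0 kcal/mol between the two distorted partners at the transition state at B3LYP-D3(BJ)/def2-SVP in the gas phase. The result of that analysis is a 15.6 kcal/mol barrier in electronic energy above the separated molecules at B3LYP-D3(BJ)/def2-SVP in the gas phase. What does the product side give? The computed answer is a 6.0 kcal/mol reaction energy in free energy (harmonic, 1 atm) between the separate, relaxed molecules of the two sides at ωB97M-V/def2-TZVP//B3LYP-D3(BJ)/def2-SVP in the gas phase. At this level, counting from the separated molecules and with entropy included, the guess that some free energy would be given back does not hold. The final quantity is the climb itself. It comes out as a 35.2 kcal/mol barrier in free energy (harmonic, 1 atm) above the separated molecules at ωB97M-V/def2-TZVP//B3LYP-D3(BJ)/def2-SVP in the gas phase. For this height, the blind forecast of 31.0 kcal/mol for the barrier in free energy (harmonic, 1 atm) above the separated molecules at ωB97M-V/def2-TZVP//B3LYP-D3(BJ)/def2-SVP in the gas phase was 4.2 kcal/mol too low.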